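`[H]/[N:1]=[CH:6]\C.C[C:5](=[C:9]=N)[CH2:7]C`

Six atoms carry all the change here: N1, C6, C9, C5, C7 and H7. At the saddle point they form a ring of six atoms. I start from that.

The two molecules are `[H]/[N:1]=[CH:6]\C` and `C[C:5](=[C:9]=N)[CH2:7]C`. What they turn into is `[H]/N=[C:9](/[C:5](C)=[CH:7]\C)[CH:6](C)[NH2:1]`.

I go round the ring bond by bond. C6-C9 forms, and this joins the two molecules. N1-H7 forms. C7-H7 breaks. The hydrogen H7 passes from carbon to nitrogen. That leaves three bonds inside the ring. C9-C5 drops to a single bond. C5-C7 rises to a double bond. C6-N1 drops to a single bond. I check the count: two bonds form, one breaks, three change their order. Six bonds for six atoms. Good.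

I check the product as well. N1 now bears two hydrogens and has become an amino group on C6. C9 keeps its own double bond to the other nitrogen, the one outside the ring of change. The picture is closed. I move on.

Now the energy. How high is the saddle point above the two separated molecules? And how does that number differ from one level to another? Before any number I fix the convention: the level is B3LYP-D3(BJ)/def2-SVP in the gas phase and the energies are given in electronic energy, unless something else is named; a barrier is counted from the separated molecules. The saddle point and the minima on both sides were optimised there. Every other level is a single point on those geometries.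

I begin at the geometry's own level, where the calculation gives a 24.9 kcal/mol barrier in electronic energy above the separated molecules at B3LYP-D3(BJ)/def2-SVP in the gas phase.

I turn to the next name on my list. On the same geometries I get a 32.8 kcal/mol barrier in electronic energy above the separated molecules at B3LYP/def2-SVP//B3LYP-D3(BJ)/def2-SVP in the gas phase. Between these two, at B3LYP-D3(BJ)/def2-SVP, in electronic energy, the D3(BJ) dispersion term lowers the barrier, counted from the separated molecules, by 7.9 kcal/mol.

Then comes another name with another basis set. On those geometries it yields a 34.1 kcal/mol barrier in electronic energy above the separated molecules at M06-2X/def2-TZVP//B3LYP-D3(BJ)/def2-SVP in the gas phase. As for the shift, set against B3LYP-D3(BJ)/def2-SVP, M06-2X/def2-TZVP//B3LYP-D3(BJ)/def2-SVP raises the barrier, counted from the separated molecules, by 9.3 kcal/mol, both in electronic energy in the gas phase.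

One level is left. Here I find a 35.4 kcal/mol barrier in electronic energy above the separated molecules at ωB97M-V/def2-TZVP//B3LYP-D3(BJ)/def2-SVP in the gas phase. In this case, set against B3LYP-D3(BJ)/def2-SVP, ωB97M-V/def2-TZVP//B3LYP-D3(BJ)/def2-SVP raises the barrier, counted from the separated molecules, by 10.5 kcal/mol, both in electronic energy in the gas phase.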